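`CN(C)C(=O)[CH:2]=[N+:5]=[N-:4].C[C:7]#[C:6]CO`

The question is how high the barrier of this step stands at each of several levels of theory, on the same geometries, and how far each barrier lies from that of the level at which those geometries were found.

The ring of five reacting atoms at the saddle point runs through C2, N5, N4, C7 and C6, in the reaction `CN(C)C(=O)[CH:2]=[N+:5]=[N-:4].C[C:7]#[C:6]CO>>CN(C)C(=O)[C@@H:2]1[N:5]=[N:4][C:7](C)=[C:6]1CO`. As drawn, from left to right, this step is a 1,3-dipolar cycloaddition of a diazo compound to an alkyne. On the left, C2 carries a hydrogen and the dimethylamide group and is bound to N5, the middle atom of the diazo chain, with N4 at its end. In the alkyne, C7 bears a methyl group and C6 a hydroxymethyl group. On the right, C2-C6 and N4-C7 stand as new bonds. C2-N5 drops to a single bond. C6-C7, a triple bond on the left, is a double bond on the right.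

The saddle point and the minima on both sides were optimised at B3LYP-D3(BJ)/def2-SVP. Every other level here is a single point on those geometries. What barrier does each level give for this saddle point? What reaction energy does each level give? And how far, and which way, does each barrier lie from that of the geometry's own level?

What follows is electronic energy at B3LYP-D3(BJ)/def2-SVP in the gas phase, with each barrier counted from the separated molecules, wherever nothing else is named. The calculation gives a 9.3 kcal/mol barrier above the separated molecules, in electronic energy at B3LYP-D3(BJ)/def2-SVP in the gas phase for this step. The first single point has an 18.2 kcal/mol barrier above the separated molecules, in electronic energy at B3LYP/def2-SVP//B3LYP-D3(BJ)/def2-SVP in the gas phase. A second single point returns a 14.2 kcal/mol barrier above the separated molecules, in electronic energy at ωB97X-D/def2-SVP//B3LYP-D3(BJ)/def2-SVP in the gas phase. The third brings a 14.4 kcal/mol barrier above the separated molecules, in electronic energy at PBE0-D3(BJ)/def2-TZVP//B3LYP-D3(BJ)/def2-SVP in the gas phase. The remaining one yields a 19.3 kcal/mol barrier above the separated molecules, in electronic energy at M06-2X/def2-TZVP//B3LYP-D3(BJ)/def2-SVP in the gas phase.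

Now the product against the reactants. The geometry's own level has a reaction energy that comes to -55.5 kcal/mol between the separate, relaxed molecules of the two sides, in electronic energy at B3LYP-D3(BJ)/def2-SVP in the gas phase. The single points on the same minima start with a reaction energy that comes to -46.9 kcal/mol between the separate, relaxed molecules of the two sides, in electronic energy at B3LYP/def2-SVP//B3LYP-D3(BJ)/def2-SVP in the gas phase. Next comes a reaction energy that comes to -60.6 kcal/mol between the separate, relaxed molecules of the two sides, in electronic energy at ωB97X-D/def2-SVP//B3LYP-D3(BJ)/def2-SVP in the gas phase. The third entry is a reaction energy that comes to -57.2 kcal/mol between the separate, relaxed molecules of the two sides, in electronic energy at PBE0-D3(BJ)/def2-TZVP//B3LYP-D3(BJ)/def2-SVP in the gas phase. The set closes with a reaction energy that comes to -49.3 kcal/mol between the separate, relaxed molecules of the two sides, in electronic energy at M06-2X/def2-TZVP//B3LYP-D3(BJ)/def2-SVP in the gas phase.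

That leaves the shifts of the barrier, taken in the same sequence of levels. How far off lies the barrier of the first single point? With B3LYP-D3(BJ)/def2-SVP as the reference, B3LYP/def2-SVP//B3LYP-D3(BJ)/def2-SVP gives a barrier, counted from the separated molecules, that is 8.9 kcal/mol higher, in electronic energy in the gas phase. And that of the second? With B3LYP-D3(BJ)/def2-SVP as the reference, ωB97X-D/def2-SVP//B3LYP-D3(BJ)/def2-SVP gives a barrier, counted from the separated molecules, that is 4.9 kcal/mol higher, in electronic energy in the gas phase. The third? With B3LYP-D3(BJ)/def2-SVP as the reference, PBE0-D3(BJ)/def2-TZVP//B3LYP-D3(BJ)/def2-SVP gives a barrier, counted from the separated molecules, that is 5.1 kcal/mol higher, in electronic energy in the gas phase. And the fourth? With B3LYP-D3(BJ)/def2-SVP as the reference, M06-2X/def2-TZVP//B3LYP-D3(BJ)/def2-SVP gives a barrier, counted from the separated molecules, that is 10.0 kcal/mol higher, in electronic energy in the gas phase.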